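The bonds to be made and broken can be read off the reaction as drawn: `CC/[CH:3]=[N+:7](/C)[O-:4].C[C:5]#[C:9]Br>>CC[C@H:3]1[N:7](C)[O:4][C:5](C)=[C:9]1Br`. As drawn, from left to right, this step is a 1,3-dipolar cycloaddition of a nitrone to an alkyne. Two bonds form, C3-C9 and O4-C5, and no drawn bond breaks outright. The nitrone `CC/[CH:3]=[N+:7](/C)[O-:4]` supplies a chain of three reacting atoms, C3, N7 and O4. C3 carries one hydrogen and an ethyl group and is joined to N7 by a double bond. N7 bears a methyl group and a formal positive charge. O4, joined to N7 by a single bond, bears a formal negative charge and has no other neighbour. The alkyne `C[C:5]#[C:9]Br` supplies two further reacting atoms, C5 and C9, joined by a triple bond. C5 bears a methyl group and C9 a bromine atom. The pairing as drawn is specific: C3 bonds to C9, the carbon with the bromine, and O4 bonds to C5, the carbon with the methyl group. C3-N7 drops to a single bond, and C9-C5 drops to a double bond. N7-O4 is drawn as a single bond on both sides of the arrow. The ethyl group, both methyl groups and the bromine atom stay on the atoms that carry them in the reactants. The product `CC[C@H:3]1[N:7](C)[O:4][C:5](C)=[C:9]1Br` holds a new five-membered ring of C3, N7, O4, C5 and C9, with its one double bond between C5 and C9. N7 and O4 now carry no formal charge, and C3, bearing the new bond to C9, is a stereocentre drawn in one configuration. Counted from the separated molecules: electronic energies, gas phase, geometries from B3LYP-D3(BJ)/def2-SVP throughout. Between B3LYP-D3(BJ)/def2-SVP and ωB97M-V/def2-TZVP this step's barrier moves by +4.8 kcal/mol: from 7.9 kcal/mol to 12.7 kcal/mol. For that change the class's median is +4.8 kcal/mol over 194 steps computed alike; eight of ten lie between +3.5 kcal/mol and +5.6 kcal/mol; this step lies inside that span. For a next step of this class computed alike: add the class's median to the barrier at B3LYP-D3(BJ)/def2-SVP and allow for 1.3 kcal/mol: so near the sum came to the barrier at ωB97M-V/def2-TZVP in eight of ten or more of these steps. For this step too the sum came within the allowance: 12.7 kcal/mol, 0.0 kcal/mol from its barrier at ωB97M-V/def2-TZVP.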